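`C[C:4]1=[CH:9][CH2:6][C:2](c2ccccc2Cl)=[CH:10][CH2:1]1`

Bonds to make and break, from my notes: H6-H1 has to form, while H6-C6 and C1-H1 have to break, all in `C[C:4]1=[CH:9][CH2:6][C:2](c2ccccc2Cl)=[CH:10][CH2:1]1>>C[c:4]1[cH:9][cH:6][c:2](-c2ccccc2Cl)[cH:10][cH:1]1.[H][H]`. The step drawn here, read from left to right, is a loss of dihydrogen from a cyclohexa-1,4-diene to an arene.

Start with the reactant. It has a six-membered carbon ring, with the atoms running C4, C9, C6, C2, C10, C1 and back to C4. As drawn, C4=C9 and C2=C10 are its two double bonds, and C6 and C1 are its two methylene carbons. These two carbons stand opposite each other in the ring, with two ring atoms between them on either path. H6 sits on C6 and H1 on C1, and each of these carbons carries one further hydrogen that stays put.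

Substituents next. C4 bears a methyl group. C2 bears a chlorophenyl group, with the chlorine on the ring carbon next to the one bonded to C2. So C6 has the aryl-bearing C2 as a neighbour on one side and C9, which carries a hydrogen, on the other. C1 has the methyl-bearing C4 on one side and C10, which also carries a hydrogen, on the other.

Two bonds break and one forms, and the ring bonds change as well. C6-C9, C6-C2, C4-C1 and C1-C10 start as single bonds and gain double-bond character. C9-C4 and C10-C2 start as double bonds and their order goes down.

New in the product is the arene ring, in which C6 and C1 each bear one hydrogen. H6 and H1 are now bonded to each other as dihydrogen.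

The geometries come from B3LYP-D3(BJ)/def2-SVP; the barriers, electronic energies in the gas phase, count from the reactant at its lowest located minimum. This step's barrier is 48.8 kcal/mol at B3LYP/def2-SVP and 46.3 kcal/mol at B3LYP-D3(BJ)/def2-SVP: it moves by -2.5 kcal/mol. For that change the class's median is -2.3 kcal/mol over 73 steps computed alike; eight of ten lie between -2.5 kcal/mol and -1.8 kcal/mol; this step lies at the lower edge of that span. What to allow for on a next step of this class computed alike: 0.5 kcal/mol around the barrier at B3LYP/def2-SVP with the class's median added, as in eight of ten or more of these steps. This step's own sum, 46.5 kcal/mol, misses its barrier at B3LYP-D3(BJ)/def2-SVP by 0.2 kcal/mol: within the allowance.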